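Start with the drawing, and take your time over it: `CO[C:8](=[CH2:4])[CH2:1][O:6][S@:9](=O)C(C)(C)C>>CO[C:8]([CH2:4][S:9](=O)(C(C)(C)C)=[O:6])=[CH2:1]`. What sits around the reacting atoms? C8 carries a methoxy group and stands between two carbons: C4, a methylene end joined to it by a double bond, and C1, a methylene group joined to it by a single bond. C1 is bound to O6, and O6 to S9. S9 carries a tert-butyl group and a second oxygen, which takes no part in the bond changes as drawn. As drawn, from left to right, this step is a [2,3] rearrangement of an allyl sulfinate to an allyl sulfone.

Now, what has to happen? C4-S9 forms and C1-O6 breaks. In the same step, C4-C8 drops to a single bond, C8-C1 rises to a double bond, and O6-S9 rises to a double bond. Walk along the chain from C4 through C8, C1 and O6 to S9, and you have counted the atoms that matter: at the transition state, the reacting atoms form a ring of five atoms.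

That leaves you with some open questions. How far apart are the ends of the two bonds at the top of the path? The optimised saddle point has 2.59 Å for C4-S9 and 2.15 Å for C1-O6 at the transition state. For scale, take C1-O6 at 1.43 Å at the reactant end of the path and C4-S9 at 1.85 Å at the product end of the path. And what motion carries the molecule across? The structure has a single imaginary frequency of 284i cm-1, and of the stretching of the two forming and breaking bonds in the imaginary mode, C1-O6 makes up 82%.

How far has each bond come? You need one definition here: by bond order is meant the Wiberg bond order in the IAO basis, by charge the IAO charge, at B3LYP-D3(BJ)/def2-SVP. C4-S9 has made 25% of its change in bond order at the transition state, and C1-O6 has made 66% of its change in bond order. As for the sequence, along the path C4-S9 lags behind C1-O6. Where does that place the structure between reactant and product? The two forming and breaking bonds have made 46% of their change in bond order on average at the transition state, and this is a central transition state. Is there an intermediate to look for? The path runs in one stage.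

Where does the charge go as the carbon-oxygen bond stretches? Compare -0.56 e on O6 at the reactant end of the path with -0.77 e on O6 at the transition state. On the sulfur, compare 1.18 e on S9 at the reactant end of the path with 1.37 e on S9 at the transition state.

Now for the energies, and here is what they mean: unless something else is named, an energy here is an electronic energy at ωB97M-V/def2-TZVP on geometries from B3LYP-D3(BJ)/def2-SVP in the gas phase and a barrier is counted from the reactant at its lowest located minimum. How high is the climb? The calculation gives a barrier of 40.2 kcal/mol in electronic energy above the reactant at its lowest located minimum at ωB97M-V/def2-TZVP//B3LYP-D3(BJ)/def2-SVP in the gas phase. And where does the step end? It closes with a reaction energy of -11.8 kcal/mol in electronic energy between the reactant and the product, each at its lowest located minimum at ωB97M-V/def2-TZVP//B3LYP-D3(BJ)/def2-SVP in the gas phase.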